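In the step `COC(=O)[C:8](C#N)=[N+:5]=[N-:7].COC(=O)O[CH:1]=[CH2:9]>>COC(=O)O[C@@H:1]1[N:7]=[N:5][C@@:8](C#N)(C(=O)OC)[CH2:9]1`, a methyl ester group and a cyano group sit on the diazo carbon C8, and the oxygen of a methyl carbonate group sits on the alkene carbon C1. As drawn, from left to right, this step is a 1,3-dipolar cycloaddition of a diazo compound to an alkene. The left side holds two molecules. The diazo compound `COC(=O)[C:8](C#N)=[N+:5]=[N-:7]` is neutral overall: N5 is the middle atom of the chain running from C8 to N7, and it carries a formal positive charge, while N7 carries a formal negative one. The alkene `[CH2:9]=[CH:1]OC(=O)OC` is vinyl methyl carbonate; its double bond C9-C1 has a methylene carbon, C9, at one end and, at the other, C1 with one hydrogen. The right side holds one molecule, `COC(=O)O[C@H:1]1[CH2:9][C@:8](C#N)(C(=O)OC)[N:5]=[N:7]1`, in which neither nitrogen has a formal charge. Two bonds form: C8-C9 joins the diazo carbon to the methylene end, and N7-C1 joins the terminal nitrogen to the carbon that bears the carbonate oxygen. C8-N5 drops to a single bond, and C9-C1 drops to a single bond. No connection between two atoms is gone on the product side. C1, N7, N5, C8 and C9 make up a five-membered ring in the product. C1 and C8 are both stereocentres in the drawing, with the methylene carbon C9 between them in the ring, and the product is drawn as one defined stereoisomer. The class is one in which two molecules become one; the geometries, the harmonic frequencies and the energies all come from one level, B3LYP-D3(BJ)/def2-SVP in the gas phase; for both reaction energies the reactant side's energy is taken off the product side's: a difference between the separate, relaxed molecules of the two sides. This step's reaction energy: -23.4 kcal/mol in electronic energy, -19.7 kcal/mol with zero-point energy; the correction is +3.7 kcal/mol. Zero-point energy is what vibrations hold even at absolute zero; one molecule made from two has more vibrations than the two had together. Over 22,029 computed steps of every class in which two molecules become one (up to 28 non-hydrogen atoms), around a median of +4.5 kcal/mol, four in five of the corrections lie from +3.4 kcal/mol to +5.6 kcal/mol; so a step of no known class is estimated by its electronic reaction energy plus 4.5 kcal/mol, with 1.1 kcal/mol as the margin. That margin comes from the classes counted, most of them cycloadditions, and holds less often outside them. In this class by itself 719 steps are counted: a median correction of +4.9 kcal/mol, with four in five from +4.1 kcal/mol to +5.6 kcal/mol; this step's own correction lies under that range. On a further step of the class the estimate of the reaction energy with zero-point energy is its electronic reaction energy plus 4.9 kcal/mol, give or take 0.8 kcal/mol (how far that range reaches from its median); a margin here is on the correction alone, not on the reaction energy's own accuracy. The coarser rule, worked on this step, gives -18.9 kcal/mol where the calculation has -19.7 kcal/mol: 0.8 kcal/mol apart, inside the coarser rule's margin of 1.1 kcal/mol. By the class's rule the estimate is -23.4 kcal/mol plus 4.9 kcal/mol, or -18.5 kcal/mol: a gap of 1.2 kcal/mol to the computed -19.7 kcal/mol, outside that rule's margin of 0.8 kcal/mol; of the two the rule by the count of molecules lands nearer.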